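Study notes on `C1CC1C1CC[C:6](=[O+:9][O-:7])CC1>>C1CC1C1CC[C:6]2(CC1)[O:7][O:9]2`: the one bond to make is C6-O7, and C6-O9 drops to a single bond; nothing has to break outright. As drawn, from left to right, this step is a closure of a carbonyl oxide to a dioxirane. In the reactant, C6 is a member of a six-membered carbocycle, and its two ring neighbours are methylene carbons. The ring carbon opposite C6 carries a cyclopropyl group. C6 bears no hydrogen, and its double bond goes to O9, which carries the formal positive charge. O9 is singly bonded to O7, a terminal oxygen with the formal negative charge and no other partner. C6 and O7 are the two ends of a three-atom chain with O9 in the middle, and the new bond joins those ends. What is new in the product is a three-membered ring of C6, O7 and O9, spiro at C6 to the carbocycle. C6 now bears both oxygens beside its two methylene neighbours, each oxygen has two single bonds, and the formal charges are gone. The two barriers told here count from the reactant at its lowest located minimum; in this class one molecule passes through the saddle point; all at B3LYP-D3(BJ)/def2-SVP in the gas phase, the geometries and harmonic frequencies too. No vibration is ever at rest; what all of them keep at absolute zero is the zero-point energy, and its change enters the barrier. With zero-point energy the barrier of this step reads 21.2 kcal/mol, in electronic energy 22.1 kcal/mol: they differ by the correction, -0.9 kcal/mol. Counted over 32 of the class's steps, the correction has a median of -0.9 kcal/mol; the middle four fifths reach from -1.4 kcal/mol to -0.7 kcal/mol; the step told here lies inside that range. An estimate for a further step of the class: its electronic barrier with 0.9 kcal/mol taken off, give or take 0.5 kcal/mol; at least four counted steps in five bear that out. On this step the rule predicts 21.2 kcal/mol, the calculation finds 21.2 kcal/mol, 0.0 kcal/mol away, inside the margin.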